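`C[N+:5](C)([CH2:9][CH3:6])[CH-:4][c:3]1ccc(C#N)cc1`

Take the bonds to make and break, H6-C4, H6-C6 and C9-N5, and find them in the drawing: `C[N+:5](C)([CH2:9][CH3:6])[CH-:4][c:3]1ccc(C#N)cc1>>[CH2:6]=[CH2:9].C[N:5](C)[CH2:4][c:3]1ccc(C#N)cc1`. The step drawn here, read from left to right, is an alpha',beta elimination of a free ammonium ylide over five centres, the ylide carbon taking the beta hydrogen, giving an alkene and a tertiary amine.

What are you looking at on the left? It is one molecule, the ylide, with a positive formal charge on N5 and a negative formal charge on C4, the carbon bonded to it. N5 carries two methyl groups, an ethyl group through C9, and C4. C4 bears one hydrogen besides H6's future place and is bonded to C3 of a benzene ring, and a cyano group stands para to C3. Within the ethyl group, C9 is the methylene carbon on N5, and C6 is the methyl carbon that holds H6. Now you can follow the changes. H6 passes from C6 to C4: H6-C6 breaks and H6-C4 forms. C9-N5 breaks as well. What becomes of the two carbons of the ethyl group? They leave as ethene, and C6-C9 rises to a double bond. What is the other product? It is the tertiary amine, with N5 neutral and C4 now a methylene carbon, H6 being one of its two hydrogens.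

The zero of every barrier is the reactant at its lowest located minimum; one level serves throughout, B3LYP-D3(BJ)/def2-SVP, and the energies are electronic; the geometries are those optimised in the gas phase, and a solvent model enters by single-point energies on them. In the gas phase this step's barrier is 13.2 kcal/mol; in a conductor-like polarizable continuum model of acetonitrile it is 23.2 kcal/mol; the shift with the change of medium is +10.0 kcal/mol. Taking the 35 counted steps of the class together, the shift of the barrier has +6.3 kcal/mol as its median and +4.5 kcal/mol to +7.9 kcal/mol as the span of eight in ten; this step, itself counted, lies above that span. As for a further step of this class, the barrier in the conductor-like model of acetonitrile is estimated as the one in the gas phase plus 6.3 kcal/mol, the margin being 1.8 kcal/mol, the farthest that the span runs from its median; the margin tells how well the one medium's barrier can stand in for the other's, nothing on the continuum model's accuracy. On the present step 13.2 kcal/mol plus 6.3 kcal/mol comes out at 19.5 kcal/mol; the barrier computed in the conductor-like model of acetonitrile is 23.2 kcal/mol; the gap, 3.7 kcal/mol, lies outside the margin; with nothing added the gap would be 10.0 kcal/mol. With the geometries unchanged, a better level, ωB97M-V/def2-TZVP, gives this step a gas-phase barrier of 22.3 kcal/mol.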